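`C[N:1]([CH:7]=[O:8])[SiH:9](C)C>>C/[N:1]=[CH:7]/[O:8][SiH:9](C)C`

`C[N:1]([C:7](c1cccnc1)=[O:8])[SiH:9](C)C>>C/[N:1]=[C:7](\c1cccnc1)[O:8][SiH:9](C)C`

Read from left to right, both reactions drawn here are of one class: each is a 1,3-shift of a silyl group from nitrogen to oxygen.

The single change between the two structures is the group on C7: a hydrogen atom in the hydrogen member, a 3-pyridyl group in the 3-pyridyl member. The reactant of the hydrogen member is a formamide whose nitrogen N1 bears a methyl group and a dimethylsilyl group; the reactant of the 3-pyridyl member is a nicotinamide with the same two groups on N1. The silicon atom Si9 carries two methyl groups and one hydrogen atom, and O8 is the carbonyl oxygen on C7. In both reactions the Si9-O8 bond forms and the Si9-N1 bond breaks. The N1-C7 bond rises to a double bond, and the C7-O8 bond drops to a single bond. The varied group stands directly on C7, the carbon joined to both N1 and O8, and so on an atom whose two bonds to these neighbours change in order. In the 3-pyridyl member, a six-membered ring is attached to C7 through a ring carbon, and one further ring carbon separates that atom from the ring nitrogen. Each product is a silyl imidate, with the dimethylsilyl group on O8.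

Both kinds of energy are computed on one set of geometries, optimised at B3LYP-D3(BJ)/def2-SVP, with the harmonic frequencies from there; all barriers here come from one level, B3LYP-D3(BJ)/def2-SVP, in the gas phase; the zero of both barriers is the reactant at its lowest located minimum; which barrier is the lower is said only for gaps over 1.0 kcal/mol; the free energies are for 298.15 K, each molecule taken as an ideal gas at 1 atm.

In electronic energy one finds a barrier of 20.0 kcal/mol for the hydrogen member and of 14.5 kcal/mol for the 3-pyridyl member: the two lie 5.5 kcal/mol apart, and the 3-pyridyl member has the lower barrier.

The hydrogen member comes to a barrier of 20.2 kcal/mol in free energy, the 3-pyridyl member to one of 14.6 kcal/mol: the two lie 5.6 kcal/mol apart, and the 3-pyridyl member has the lower barrier.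

The barriers move by +0.2 kcal/mol for the hydrogen member and by +0.1 kcal/mol for the 3-pyridyl member between electronic energy and free energy; taken as the 3-pyridyl member's barrier less the hydrogen member's, the gap is -5.5 kcal/mol in electronic energy and -5.6 kcal/mol in free energy, a move of 0.1 kcal/mol.

Taking the counted pairs of the class together, 236 pairs of 163 reactions, a single barrier moves by a median of 0.6 kcal/mol, the gap of a pair by a median of 0.5 kcal/mol, signs left aside; eight of ten gaps stay within 1.2 kcal/mol; 158 of the pairs have a gap that is called in electronic energy: in free energy the order is kept in 127 of these, turned round in 2 and too close to call in 29; this pair is one of those counted.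

If a further pair of this class is in question, the gap in free energy is estimated as the gap in electronic energy, plus or minus 1.2 kcal/mol in eight cases of ten; the barriers themselves move somewhat further: 0.6 kcal/mol in the median against 0.5 kcal/mol, less than twice as far; what is counted is what the change of the kind of energy does to a pair's gap, not the error of the harmonic treatment.

The gap of this pair moves by 0.1 kcal/mol, which lies within the 1.2 kcal/mol that covers eight cases of ten; and the order stands: the lower barrier is the 3-pyridyl member's in electronic energy and in free energy.

How often such an estimate holds was counted on some computed cases of the class; for further cases it may hold less often.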